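Both paths start from the same two molecules, `CCCC#[N+][S-]` and `C=COC(=O)OC`. One of them, labelled `CCC[C:2]#[N+:4][S-:7]`, has a chain of three atoms running from C2, which carries the propyl group, through N4 to S7, with a formal plus on N4 and a formal minus on S7. The other, labelled `COC(=O)O[CH:5]=[CH2:1]`, has an alkene that joins C5, which carries the oxygen of the carbonate group, to C1, a methylene end. Whichever way the partners meet, the two ends of the chain bond to the two alkene carbons. C1-C5 drops to a single bond on both paths, and C2-N4, drawn triple at the start, stands double in both products. Either product holds a five-membered ring.

Where, then, is the fork? It lies in which alkene carbon goes to which end of the chain. On the substituted carbon at sulfur path, `CCC[C:2]#[N+:4][S-:7].COC(=O)O[CH:5]=[CH2:1]>>CCC[C:2]1=[N:4][S:7][C@@H:5](OC(=O)OC)[CH2:1]1`, C2-C1 forms and S7-C5 forms, giving `CCCC1=NS[C@@H](OC(=O)OC)C1`. On the substituted carbon at carbon path, `CCC[C:2]#[N+:4][S-:7].COC(=O)O[CH:5]=[CH2:1]>>CCC[C:2]1=[N:4][S:7][CH2:1][C@H:5]1OC(=O)OC`, C2-C5 forms and S7-C1 forms, giving `CCC[C:2]1=[N:4][S:7][CH2:1][C@H:5]1OC(=O)OC`. The two products carry the carbonate group on different ring carbons: beside sulfur in one, beside C2 in the other. Three questions stay open. What does each transition state look like, how high is its barrier, and what tells the two apart?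

Take the path that puts C5 on sulfur. How far have C2-C1 and S7-C5 come at its transition state? The charges are IAO charges and the bond orders are of Wiberg's kind, in the IAO basis, at B3LYP-D3(BJ)/def2-SVP. C2-C1 has made 31% of its change in bond order at the transition state of the substituted carbon at sulfur path, and S7-C5 has made 25% of its change in bond order.

The other path pairs the atoms the other way round. What of C2-C5 and S7-C1 there? C2-C5 has made 31% of its change in bond order at the transition state of the substituted carbon at carbon path, and S7-C1 has made 31% of its change in bond order. C2-C5 and S7-C1 are about equally far along at the transition state of the substituted carbon at carbon path. Where do the two saddle points stand along their paths? The transition state is early in both paths.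

How high do the two transition states stand above the starting molecules? Energies are given in electronic energy at ωB97M-V/def2-TZVP//B3LYP-D3(BJ)/def2-SVP in the gas phase, unless something else is named, and a barrier is counted from the separated molecules. The barrier in electronic energy above the separated molecules at ωB97M-V/def2-TZVP//B3LYP-D3(BJ)/def2-SVP in the gas phase on the substituted carbon at sulfur path, 9.8 kcal/mol, and that on the substituted carbon at carbon path, 10.7 kcal/mol, are about the same.

How wide is the gap between the two, and does it name a path? The barrier in electronic energy above the separated molecules at ωB97M-V/def2-TZVP//B3LYP-D3(BJ)/def2-SVP in the gas phase of the substituted carbon at carbon path and that of the substituted carbon at sulfur path lie 0.9 kcal/mol apart, which counts as about the same. The substituted carbon at sulfur path and the substituted carbon at carbon path lie too close to name a winner.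

What tells the two transition states apart? The ends of the chain are one place to look, beginning with C2, the atom that takes a new carbon-carbon bond on both paths. The charge on C2 at the transition state of the substituted carbon at sulfur path, 0.15 e, is more positive than that at the transition state of the substituted carbon at carbon path, 0.11 e. And S7, the atom at the far end of the chain? The charge on S7 at the transition state of the substituted carbon at carbon path, 0.03 e, is more positive than that at the transition state of the substituted carbon at sulfur path, -0.05 e.

The alkene carbons come next, each with a different partner on the two paths. The optimised structure on the one side has C1 with a charge of -0.35 e at the transition state of the substituted carbon at sulfur path and C5 with a charge of 0.06 e. On the other side stand C5 with a charge of 0.01 e at the transition state of the substituted carbon at carbon path and C1 with a charge of -0.30 e.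

What separates the two rings from the starting molecules once each is closed and relaxed? The reaction energy in electronic energy between the separate, relaxed molecules of the two sides at ωB97M-V/def2-TZVP//B3LYP-D3(BJ)/def2-SVP in the gas phase on the substituted carbon at carbon path, -49.0 kcal/mol, is higher than that on the substituted carbon at sulfur path, -52.7 kcal/mol.

A second pair of barriers comes out of the calculation as well. The barrier in electronic energy above the separated molecules at B3LYP-D3(BJ)/def2-SVP in the gas phase on the substituted carbon at sulfur path, 4.2 kcal/mol, is lower than that on the substituted carbon at carbon path, 5.5 kcal/mol.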